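Which bonds change in `N#Cc1cccc([C@H:5]2[CH2:7][CH:2]=[N:9]2)c1>>N#Cc1cccc(/[CH:5]=[N:9]/[CH:2]=[CH2:7])c1`, and how high is its barrier?

The bond that has to be broken is C7-C5, and three other bonds change their order: C7-C2, N9-C5 and C2-N9.

The step drawn here, read from left to right, is a four-electron ring opening of a 1-azetine.

Take the reactant on the left of the arrow. It holds a four-membered ring with one nitrogen. Walking round that ring, C5 is joined to C7, C7 to C2, C2 to N9, and N9 back to C5. The C2-N9 bond is the double bond of the ring, and the other three ring bonds are single. C5 is the one ring carbon with a substituent beyond hydrogen: it bears one hydrogen and a benzene ring, and it is a stereocentre, drawn as a single enantiomer. C7 is a methylene carbon with two hydrogens. C2 bears one hydrogen, and N9 bears neither hydrogen nor substituent. On the benzene ring a cyano group stands meta to C5, outside the bonds that change.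

Now break C7-C5. The ring is open, and a chain remains with its atoms in the order C5, N9, C2, C7. C7-C2 rises to a double bond, N9-C5 rises to a double bond, and C2-N9 drops to a single bond. What is new in the product is an open chain with two double bonds. C5, double-bonded to N9, has stopped being a stereocentre, and C7 is now a methylene end on C2. Across the double bond at C5 the drawing places the benzene ring and C2 on opposite sides.

Counted from the reactant at its lowest located minimum; in this class one molecule passes through the saddle point; all at B3LYP-D3(BJ)/def2-SVP in the gas phase, the geometries and harmonic frequencies too. Vibrations keep half a quantum each even at absolute zero: the zero-point energy; its change on the way to the saddle point goes into the barrier. 26.6 kcal/mol in electronic energy, 25.1 kcal/mol with zero-point energy: a correction of -1.5 kcal/mol. 329 reactions of the class are counted: their median correction is -1.8 kcal/mol, and four of five run from -2.1 kcal/mol to -1.5 kcal/mol. What to try on a further reaction of the class: take off 1.8 kcal/mol, allow a margin of 0.3 kcal/mol; at least four cases in five stayed inside that. 26.6 kcal/mol less 1.8 kcal/mol leaves 24.8 kcal/mol; computed: 25.1 kcal/mol; the gap, 0.3 kcal/mol, lies inside the margin.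

How often such an estimate holds was counted on some computed cases of the class; for further cases it may hold less often.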